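The hydroxymethyl member: `C[N:7]=[N+:3]=[N-:9].COC(=O)[C:8](CO)=[CH2:1]>>COC(=O)[C@:8]1(CO)[N:9]=[N:3][N:7](C)[CH2:1]1`. The ethyl member: `C[N:7]=[N+:3]=[N-:9].CC[C:8](C(=O)OC)=[CH2:1]>>CC[C@@:8]1(C(=O)OC)[N:9]=[N:3][N:7](C)[CH2:1]1`.

The two reactions shown share their class: either one, taken from left to right as drawn, is a 1,3-dipolar cycloaddition of an azide to an alkene.

In both members the left-hand side holds two molecules: methyl azide, a chain of N7, N3 and N9 with the methyl group on N7, a formal positive charge on N3 and a formal negative charge on N9; and an alkene whose methylene end C1 is double-bonded to C8, which also bears a methyl ester group. The right-hand side holds one molecule, a five-membered ring with the atoms C1, N7, N3, N9 and C8 in sequence, and it has no formal charges. Two bonds form, the same in both members: N7-C1 and N9-C8 are new, and they close the ring. C1-C8 drops to a single bond, and N7-N3 drops to a single bond. The one group that is changed stands on C8: a hydroxymethyl group in the hydroxymethyl member, an ethyl group in the ethyl member. On the left-hand side it is attached to the alkene carbon C8; on the right-hand side it is attached to the ring carbon C8, which is bonded to N9 and C1. Each group is joined to C8 through a methylene carbon, which ends in a hydroxyl group in the hydroxymethyl member and a methyl group in the ethyl member.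

What is compared throughout is the electronic reaction energy at B3LYP-D3(BJ)/def2-SVP; for both members the reaction energy is taken between the separate, relaxed molecules of the two sides, right-hand side less left-hand side; reaction energies are ranked with their signs, the more negative being the lower, and not ranked at 1.0 kcal/mol or less apart; the four numbers rest on the structures optimised in the gas phase. The reaction energies in the gas phase are -28.7 kcal/mol (the hydroxymethyl member) and -27.1 kcal/mol (the ethyl member): a difference of 1.6 kcal/mol, and the hydroxymethyl member lies lower. In a conductor-like polarizable continuum model of acetonitrile, -29.0 kcal/mol is computed as the reaction energy of the hydroxymethyl member, -28.3 kcal/mol as that of the ethyl member, 0.7 kcal/mol from each other: no lower member is named. The difference, the ethyl member's reaction energy less the hydroxymethyl member's, is itself a reaction energy: that of a formal exchange, the ethyl member's reaction run forwards and the hydroxymethyl member's run backwards. From the gas phase to the conductor-like model of acetonitrile, -0.3 kcal/mol is the shift of the hydroxymethyl member's reaction energy and -1.2 kcal/mol that of the ethyl member's; that takes the difference from +1.6 kcal/mol to +0.7 kcal/mol: a change of 0.9 kcal/mol. In this class, where 837 pairs of 758 reactions are counted, one reaction energy shifts by 1.0 kcal/mol and a pair's difference by 0.5 kcal/mol (median sizes); in eight pairs out of ten the difference changes by 1.3 kcal/mol at most; a lower member is named in the gas phase in 574 pairs; in the conductor-like model of acetonitrile that member stays lower in 505, gives way in 8, and the call is too close in 61; this pair was itself counted for the class. For a pair of the class that was not counted, take the difference in the conductor-like model of acetonitrile to be its value in the gas phase: within 1.3 kcal/mol of that value eight times out of ten; the ranking is kept in 505 of 574 ranked pairs; for a single reaction energy the median shift is 1.0 kcal/mol: at least twice a difference's 0.5 kcal/mol; the accuracy of the continuum model is not what these counts test. For this pair the rule is off by 0.9 kcal/mol, a miss within the 1.3 kcal/mol that covers eight pairs in ten; and a ranking is possible in the gas phase (the hydroxymethyl member lower) but not in the conductor-like model of acetonitrile.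

How often such an estimate holds was counted on some computed cases of the class; for further cases it may hold less often.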